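`Cl[C:4]([CH:3]=[CH2:9])=[CH2:1].O=C1OCC[C:2]1=[CH2:8]`

The ring in which the bonds change has six atoms, C1, C4, C3 and C9 of the diene and C2 and C8 of the alkene, and the reaction as drawn is `Cl[C:4]([CH:3]=[CH2:9])=[CH2:1].O=C1OCC[C:2]1=[CH2:8]>>O=C1OCC[C@@:2]12[CH2:9][CH:3]=[C:4](Cl)[CH2:1][CH2:8]2`. The diene is an open chain of four carbons: C1 and C9 are its methylene ends, C3 bears one hydrogen, and C4 bears a chlorine atom. The alkene is a cyclic ester. Its ring has five atoms: the carbonyl carbon, the ring oxygen, two methylene carbons and C2. C2 is in that ring next to the carbonyl carbon, and its double bond goes to C8, a methylene end outside the ring. The transition state is endo. C9-C2 forms and C1-C8 forms; C9-C3, C4-C1 and C2-C8 each drop to a single bond, and C3-C4 rises to a double bond. The product's new ring has six atoms, and C2 now bears four carbons: C8, C9, the carbonyl carbon and a ring methylene.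

42 reactions that we have computed ourselves make up a card (a summary in numbers, counted over reactions of one class) of this reaction's class: each is, as drawn, a Diels-Alder reaction; all of them pair a 2-substituted open-chain diene with a 1,1-disubstituted alkene; the card takes, of each reaction, the path that puts the dienophile's carbonyl, cyano or nitro group endo (under the diene, towards its two inner carbons) and places the carbon that bears it 1,4 to the diene's substituted carbon on the new ring. Energies are electronic energies at ωB97M-V/def2-TZVP//B3LYP-D3(BJ)/def2-SVP in the gas phase; a barrier counts from the separated molecules. The barriers on the card centre on a median of 16.1 kcal/mol and, for eight of ten, stay between 12.9 kcal/mol and 18.7 kcal/mol. On its own members, one left out at a time, the card's estimate errs by 1.8 kcal/mol on the mean and stays within two kcal/mol for 60% of them. Estimated from the other members alone, this reaction's barrier is 16.1 kcal/mol. This reaction's barrier from the calculation itself is 18.1 kcal/mol. That lies inside the span of the card's middle eight tenths. The estimate missed by 2.0 kcal/mol, too low; that is about as large as the card's mean error of 1.8 kcal/mol. At the saddle point, for C9-C2 the card's middle eight tenths run from 2.52 Å to 2.87 Å, the card's estimate is 2.70 Å, the calculated length 2.55 Å; for C1-C8 the card's middle eight tenths run from 1.97 Å to 2.08 Å, the card's estimate is 2.02 Å, the calculated length 2.08 Å. Of the two forming bonds, estimate and calculation have the same one as the longer: C9-C2.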